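Which bonds change in the step `[H]/N=[C:3](/C[C:7](C)=[O:2])[NH2:5]>>[H]/N=[C:3]1/C[C:7](C)([NH2:5])[O:2]1`, and where does its barrier stand among the barriers of its class under two kinds of calculation? As drawn, C3 bears an imine group and the amino group of N5, which makes it an amidine carbon; C7 is a ketone carbon that bears O2 and a methyl group; and a single methylene carbon joins C3 to C7. The step links the amidine and the ketone of this one molecule. What is called its class here: steps of two public data sets, computed anew, whose bonds form, break and change in order between the same elements and in the same pattern as this one's.

The reactant is one neutral molecule and the product is a neutral isomer of it, so the step is intramolecular and no atom enters or leaves. In the reactant, N5 is bonded to C3 alone and carries two hydrogens, while O2 is bonded to C7 alone, by a double bond. Four bonds change, and all of them lie among C3, N5, C7 and O2. C7-N5 forms, which places the amino group on the ketone carbon. C3-O2 forms in the same step, which joins the oxygen to the amidine carbon. C3-N5 breaks. C7-O2 drops to a single bond. No hydrogen moves, and no bond to the methyl group, the methylene carbon or the imine nitrogen changes. At the saddle point the reacting atoms form a ring of four atoms. The product holds a new four-membered ring made of C3, O2, C7 and the methylene carbon: C3 now bears O2 and keeps its imine group outside the ring, and C7 bears O2, N5 and the methyl group.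

Geometries from B3LYP-D3(BJ)/def2-SVP; on them electronic energies in the gas phase, barriers from the minimum at the reactant end of the path. This step's barrier is 79.2 kcal/mol at B3LYP/def2-SVP and 78.6 kcal/mol at B3LYP-D3(BJ)/def2-SVP: it moves by -0.6 kcal/mol. The 96 steps of its class computed alike show -0.3 kcal/mol in the median for that change, eight of ten between -1.0 kcal/mol and +0.2 kcal/mol: this step lies inside that span. Between B3LYP/def2-SVP and B3LYP-D3(BJ)/def2-SVP the class's median move is small, -0.3 kcal/mol: on a next step of this class computed alike it is the allowance that counts: 0.7 kcal/mol around the barrier at B3LYP/def2-SVP with the median added, as in eight of ten or more of these steps. This step's own sum, 78.9 kcal/mol, misses its barrier at B3LYP-D3(BJ)/def2-SVP by 0.3 kcal/mol: within the allowance; taken as it is, the barrier at B3LYP/def2-SVP misses that at B3LYP-D3(BJ)/def2-SVP by 0.6 kcal/mol; this step is itself among the 96 steps counted.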